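`CC(C)(C)Oc1cn[c:4]([N:7]=[N+:5]=[N-:9])[n:2]c1`

Notes to self on this ring closure. One bond has to be made, N2-N9, and no bond is drawn as breaking. Two further bonds stay in view: C4-N7, which joins the ring carbon to the azide chain, and N5-N9, the outer link of that chain. The step as drawn: `CC(C)(C)Oc1cn[c:4]([N:7]=[N+:5]=[N-:9])[n:2]c1>>CC(C)(C)Oc1cn[c:4]2[n:7][n:5][n:9][n:2]2c1`.

As drawn, from left to right, this step is an azide-tetrazole ring closure.

Reading the left side: the reactant holds one six-membered ring with two ring nitrogens. C4 stands between those two nitrogens and carries the chain N7, N5, N9. N7 is bonded to C4 and N5, and N9 ends the chain. N5 carries the formal plus charge and N9 the formal minus. The tert-butoxy group sits on the ring carbon across from C4, and none of its bonds is touched.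

Reading the right side: the product has a five-membered ring fused to the six-membered one. C4, N7, N5, N9 and N2 make up the new ring, and C4 and N2 belong to both rings. The other ring nitrogen stays outside the new ring. The product is drawn with no formal charges at all.

Conventions for these notes: unless something else is named, an energy here is an electronic energy at B3LYP-D3(BJ)/def2-SVP in the gas phase and a barrier is counted from the minimum at the reactant end of the path. For the bonds, the bond orders are of Wiberg's kind, in the IAO basis. The path has a single stage.

Where does the transition state lie? 49% of the stretch of the path in which the bonds change lies before the transition state.

The bond to look at there is N2-N9, between the ring nitrogen and the end of the chain. Once 49% of the stretch of the path in which the bonds change lies behind, the electronic energy at B3LYP-D3(BJ)/def2-SVP in the gas phase has come to 24.9 kcal/mol above the minimum at the reactant end of the path; N2-N9 measures 1.94 Å (bond order 0.48).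

How high is the barrier? The calculation gives a 24.9 kcal/mol barrier at B3LYP-D3(BJ)/def2-SVP in the gas phase, in electronic energy, above the minimum at the reactant end of the path. Right beside it stands a 24.2 kcal/mol barrier at ωB97M-V/def2-TZVP//B3LYP-D3(BJ)/def2-SVP in the gas phase, in electronic energy, above the minimum at the reactant end of the path.

How far has the bond change come at the transition state? Judged by how far the bond change has come at the transition state, 39% (under 40% early, over 60% late), the transition state is early; the per cent of the stretch says where it lies on the way, which is another measure.

And where on the stretch is the new bond half changed? N2-N9 is half changed at 59% of the stretch of the path in which the bonds change.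

Past the saddle point, N2-N9 is still the bond to read. Once 75% of the stretch of the path in which the bonds change lies behind, the electronic energy at B3LYP-D3(BJ)/def2-SVP in the gas phase has come to 20.3 kcal/mol above the minimum at the reactant end of the path; N2-N9 measures 1.66 Å (bond order 0.83). The path goes on beyond the point at 75% of that stretch: the energy there is still 14.3 kcal/mol above the minimum at the product end of the path. The calculation gives a 6.0 kcal/mol reaction energy at B3LYP-D3(BJ)/def2-SVP in the gas phase, in electronic energy, between the minima at the two ends of the path.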